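`C[C:2](=[CH2:4])[CH-:9][N+:8](c1ccc(C#N)cc1)=[CH2:5]>>C[C:2]1=[CH:9][N:8](c2ccc(C#N)cc2)[CH2:5][CH2:4]1`

`C[C:2](=[CH2:4])[CH-:9][N+:8](c1ccccc1)=[CH2:5]>>C[C:2]1=[CH:9][N:8](c2ccccc2)[CH2:5][CH2:4]1`

Taken from left to right as drawn, the one reaction is a 1,5-electrocyclisation of a C-vinyl azomethine ylide and so is the other.

In the 4-cyanophenyl member and the phenyl member alike, the same five atoms carry every change of bonding: C2, C4, C5, N8 and C9. The left-hand side of each reaction is an open chain. A methylene end, C5, is double-bonded to N8, which bears a formal positive charge. N8 is bonded to C9, which bears a formal negative charge. C9 is bonded to C2, and C2 carries a methyl group and is double-bonded to a second methylene end, C4. The right-hand side of each reaction is a neutral five-membered ring of N8, C5, C4, C2 and C9. The new bond is C5-C4, a single bond between the two methylene ends. N8-C5 drops to a single bond, C2-C4 drops to a single bond, and C9-C2 rises to a double bond. The two formal charges are gone. The one group that is changed stands directly on N8, on both sides of each reaction: a 4-cyanophenyl group in the 4-cyanophenyl member, a phenyl group in the phenyl member. The cyano group stands further off, at the para position of the aryl ring.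

Structures are not part of the comparison: reactants and products are the gas-phase ones in both media; the reaction energies compared are electronic ones, from the single level B3LYP-D3(BJ)/def2-SVP; either member's reaction energy is a difference between the reactant and the product, each at its lowest located minimum: right-hand side less left-hand side; reaction energies are ranked with their signs, the more negative being the lower, and not ranked at 1.0 kcal/mol or less apart.

The reaction energies in the gas phase are -49.7 kcal/mol (the 4-cyanophenyl member) and -45.4 kcal/mol (the phenyl member): the 4-cyanophenyl member is lower in reaction energy by 4.3 kcal/mol.

In a conductor-like polarizable continuum model of acetonitrile the 4-cyanophenyl member shows a reaction energy of -50.7 kcal/mol, the phenyl member one of -45.1 kcal/mol: a difference of 5.6 kcal/mol, and the 4-cyanophenyl member lies lower.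

Run the phenyl member's reaction forwards and the 4-cyanophenyl member's backwards, on paper: the energy of that exchange is the phenyl member's reaction energy less the 4-cyanophenyl member's.

As the medium changes, the 4-cyanophenyl member's reaction energy shifts by -1.0 kcal/mol, the phenyl member's by +0.3 kcal/mol; that takes the difference from +4.3 kcal/mol to +5.6 kcal/mol: a change of 1.3 kcal/mol.

The count for this class covers 122 pairs built from 78 reactions: a pair's difference changes by a median of 0.7 kcal/mol, against 1.8 kcal/mol for a reaction energy alone, both as sizes; in eight pairs out of ten the change is 1.5 kcal/mol or less; ranking is possible in the gas phase for 107 pairs: in the conductor-like model of acetonitrile the ranking comes out the same in 93, opposite in 1, too close to call in 13; this pair was itself counted.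

Looking ahead to the next pair of this class, take the difference as it stands in the gas phase and use that value in the conductor-like model of acetonitrile: eight pairs out of ten stay within 1.5 kcal/mol; in 93 of the 107 ranked pairs the lower member stays the same; the 0.7 kcal/mol of a difference compares with 1.8 kcal/mol for a reaction energy on its own: at least double; whether the continuum model is right in itself, these counts do not say.

The rule, applied to this pair, misses by 1.3 kcal/mol, within the 1.5 kcal/mol allowed; in the gas phase as in the conductor-like model of acetonitrile, the lower reaction energy belongs to the 4-cyanophenyl member.

How often such an estimate holds was counted on some computed cases of the class; for further cases it may hold less often.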